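Which bonds have to be made and broken to get from one side of `Fc1ccc[c:8]([N:5]=[N+:9]=[N-:7])[n:4]1>>Fc1ccc[c:8]2[n:5][n:9][n:7][n:4]12` to the other?

As drawn, from left to right, this step is an azide-tetrazole ring closure.

One bond has to be made, N4-N7, and the drawing marks none as broken. N4 is the ring nitrogen of a pyridine, and N7 is the terminal nitrogen of the azide group, the atom that bears the formal negative charge on the left-hand side. That group stands on C8 as a chain of three nitrogens, N5, N9 and N7, with the formal positive charge on N9. The pyridine has a second substituent, a fluorine on the other carbon bonded to N4.

The molecule on the right-hand side is a fused bicycle with no formal charges. Its new five-membered ring consists of C8, N5, N9, N7 and N4, and it shares C8 and N4 with the six-membered ring. N4 stands at the ring fusion and carries the new bond to N7. C8-N5, drawn single in the azide, gains double-bond character in the drawn product. N9-N7, drawn double on the left-hand side, appears on the right-hand side as a bond of the new five-membered ring.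

The level is B3LYP-D3(BJ)/def2-SVP in the gas phase, for geometries and harmonic frequencies too; throughout this class one molecule becomes another; each reaction energy is the difference between the reactant and the product, each at its lowest located minimum: what the product side has, less what the reactant side has; 298.15 K, every species an ideal gas at 1 atm. The correction of this step is +1.9 kcal/mol: its reaction energy is 10.7 kcal/mol in electronic energy and 12.6 kcal/mol in free energy. The number of molecules stays the same, so translation and nearly all rotation carry over: the entropy term alone comes to +1.7 kcal/mol; the rest of the correction, +0.2 kcal/mol, is zero-point energy and thermal enthalpy. Taking every class together, over 14,077 computed steps in which one molecule becomes another, none larger than 26 non-hydrogen atoms, the corrections centre on a median of 0.0 kcal/mol, with four in five between -1.7 kcal/mol and +2.8 kcal/mol; so a step of no known class is estimated by its electronic reaction energy unchanged, with 2.8 kcal/mol as the margin. For the 401 steps counted in this class alone the correction has a median of +2.2 kcal/mol and spans +1.9 kcal/mol to +2.7 kcal/mol in four cases of five; the step told here stands at the lower end of that range. To estimate the reaction energy in free energy of a further step of this class, add 2.2 kcal/mol to its electronic reaction energy and allow 0.5 kcal/mol (how far that range reaches from its median); both margins are on the correction between the two kinds of energy, neither on the level's own error. Here the rule by the count of molecules leaves 10.7 kcal/mol as it stands, and the calculation gives 12.6 kcal/mol: a gap of 1.9 kcal/mol, inside that rule's margin of 2.8 kcal/mol. With the class's median instead, 10.7 kcal/mol plus 2.2 kcal/mol makes 12.9 kcal/mol, 0.3 kcal/mol away from the computed 12.6 kcal/mol, inside the class's margin of 0.5 kcal/mol; of the two the class's rule lands nearer.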